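Read from the drawn reaction `CC(=O)O/[C:4](=[CH:8]/[N-:6][N+:1]#[C:10]C)[CH3:2]>>CC(=O)O[C:4](/[CH:8]=[N:6]\[N:1]=[CH:10]\C)=[CH2:2]`, one bond forms, H2-C10, and one breaks, H2-C2. The step drawn here, read from left to right, is a [1,6] shift of hydrogen from a methyl group, cis to the dipole on the far carbon of the vinyl group, to the nitrile carbon of an N-vinyl nitrile imine, giving an azine. This shift is one of two rival steps of this nitrile imine, and this calculation does not show it to beat the other, ring closure to a 4H-pyrazole.

C2 is the methyl carbon on C4, and C4 also carries the oxygen of the acetate group and a double bond to C8. C8 is bonded to N6, N6 to N1, and N1 is triply bonded to C10, which bears a methyl group. N6 has a negative formal charge and N1 a positive one, and both charges are gone in the product. H2 has to cross from one end of this chain of six heavy atoms to the other. Other bonds change in the drawing: C2-C4 rises to a double bond, C8-N6 rises to a double bond, C4-C8 drops to a single bond, and the triple bond N1-C10 becomes a double bond.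

What does the structure look like when H2 stands between C2 and C10? The path starts from an H2-C2 distance of 1.10 Å at the reactant end of the path and arrives at an H2-C10 distance of 1.10 Å at the product end of the path. The optimised saddle point has H2-C10 at 1.37 Å and H2-C2 at 1.35 Å at the transition state.

How far has each bond come? Here the charges are IAO charges and the bond orders are of Wiberg's kind, in the IAO basis, at B3LYP-D3(BJ)/def2-SVP. The saddle point shows an H2-C10 bond order of 0.44 at the transition state and an H2-C2 bond order of 0.48. In terms of progress, H2-C10 has covered 47% of the way to its product bond order, and H2-C2 has covered 49% of the way to its product bond order. Is one of the two ahead of the other? At the transition state, H2-C2 and H2-C10 are about equally far along. Where does this structure lie between reactant and product? The two forming and breaking bonds have made 48% of their change in bond order on average at the transition state, and this is a central transition state. Along the path the bonds change in one stage.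

What has happened along the skeleton by then? The saddle point carries a C2-C4 bond order of 1.28 at the transition state and a C8-N6 bond order of 1.32. The same structure has a C4-C8 bond order of 1.48 and an N1-C10 bond order of 1.96.

Does the moving hydrogen take charge with it? H2 has a charge of 0.15 e on H2 at the reactant end of the path and a charge of 0.13 e on H2 at the transition state. Its new partner C10 has a charge of -0.01 e on C10 at the reactant end of the path and a charge of 0.03 e on C10 at the transition state.

How high is the climb to this structure? In what comes next, the level is ωB97M-V/def2-TZVP//B3LYP-D3(BJ)/def2-SVP in the gas phase, the energies are given in electronic energy and a barrier is counted from the minimum at the reactant end of the path, unless something else is named. The calculation arrives at a barrier that comes to 21.1 kcal/mol above the minimum at the reactant end of the path, in electronic energy at ωB97M-V/def2-TZVP//B3LYP-D3(BJ)/def2-SVP in the gas phase. What does a polar continuum do to this climb? At B3LYP-D3(BJ)/def2-SVP, in electronic energy, the SMD (solvation model based on density) continuum model of acetonitrile in place of the gas phase raises the barrier, counted from the minimum at the reactant end of the path, by 1.4 kcal/mol. Where does the step end? The path closes with a -28.3 kcal/mol reaction energy between the minima at the two ends of the path, in electronic energy at ωB97M-V/def2-TZVP//B3LYP-D3(BJ)/def2-SVP in the gas phase.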